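One bond has to be made in `C/[N:3]=[CH:2]/[N-:7][N+:9]#[C:1]c1ccncc1>>C[n:3]1[cH:2][n:7][n:9][c:1]1-c1ccncc1`, and that bond is C1-N3; no bond has to be broken. As drawn, from left to right, this step is a ring closure of an N-imidoyl nitrile imine to a 4H-1,2,4-triazole.

Start with the reactant. N3 carries a methyl group and is drawn with a double bond to C2. C2 carries one hydrogen and is joined by a single bond to N7, which bears a negative formal charge. N7 is joined to N9, which bears a positive formal charge. N9 is drawn with a triple bond to C1, and C1 carries the pyridine ring. Read from N3, the chain runs through C2, N7 and N9 to C1. C1 and N3 stand at its two ends, and the new bond C1-N3 joins those ends.

The product, `C[n:3]1[cH:2][n:7][n:9][c:1]1-c1ccncc1`, contains a five-membered ring of three nitrogen atoms and two carbon atoms, and it is drawn with no formal charges. The methyl group and the pyridine ring stay on their atoms in the drawing. N7-C2, C1-N9 and C2-N3 all lie in that ring.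

For the energies that come next, the setting, unless another is named: electronic energy, B3LYP-D3(BJ)/def2-SVP, the gas phase, with a barrier measured from the minimum at the reactant end of the path. For the bonds, the bond orders are of Wiberg's kind, in the IAO basis.

Where does the transition state lie? The transition state lies at 17% of the stretch of the path in which the bonds change. The atoms to look at there are C1 and N3: the point at 17% of the stretch of the path in which the bonds change has an electronic energy at B3LYP-D3(BJ)/def2-SVP in the gas phase of 5.8 kcal/mol above the minimum at the reactant end of the path, with 2.46 Å for C1-N3 (bond order 0.19).

How high is the barrier? The climb comes out as a 5.8 kcal/mol barrier in electronic energy above the minimum at the reactant end of the path at B3LYP-D3(BJ)/def2-SVP in the gas phase. Beside it stands a 4.6 kcal/mol barrier in electronic energy above the minimum at the reactant end of the path at ωB97M-V/def2-TZVP//B3LYP-D3(BJ)/def2-SVP in the gas phase.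

How far has the bond change come at the transition state? Judged by how far the bond change has come at the transition state, 12% (under 40% early, over 60% late), the transition state is early; the per cent of the stretch says where it lies on the way, which is another measure.

Where along the stretch is the midpoint of the change in C1-N3? C1-N3 reaches half of its change at 56% of the stretch of the path in which the bonds change. Along the path the bonds change in one stage.

What do C1 and N3 show towards the close of the stretch? The point at 97% of the stretch of the path in which the bonds change has an electronic energy at B3LYP-D3(BJ)/def2-SVP in the gas phase of 36.1 kcal/mol below the minimum at the reactant end of the path, with 1.49 Å for C1-N3 (bond order 1.12).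

From the point at 97% of that stretch the energy has 16.5 kcal/mol yet to fall to the minimum at the product end of the path. The step as a whole comes out with a reaction energy of -52.6 kcal/mol in electronic energy between the minima at the two ends of the path at B3LYP-D3(BJ)/def2-SVP in the gas phase. With the geometries unchanged, a better level, ωB97M-V/def2-TZVP, gives this step a reaction energy of -61.4 kcal/mol.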